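`COC(=O)[C@:6]1([N+:9](=[O:1])[O-:4])CCCCC[CH2:8]1`

When you say "the barrier" of this step, which number do you actually mean?

Let us start with the drawing. Two groups sit on the ring carbon C6: an ester group and a nitro group, whose nitrogen is N9 and whose oxygens are O1 and O4. Next to C6 stands C8, a ring carbon that carries H8. The ring as drawn has seven carbon atoms. Here is the step: `COC(=O)[C@:6]1([N+:9](=[O:1])[O-:4])CCCCC[CH2:8]1>>COC(=O)[C:6]1=[CH:8]CCCCC1.[N:9](=[O:1])[OH:4]`. Reading across the arrow, H8-O4 forms, and H8-C8 and C6-N9 break. C8-C6 rises to a double bond in the same step. The ester group stays on C6, the ring stays closed, and N9, O1, O4 and H8 leave as one small molecule. As drawn, from left to right, this step is a five-centre loss of nitrous acid from a nitroalkane.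

Now your question can be put properly. How high is the saddle point of this step? In which kind of energy is that height given? And how far does the figure move when the same geometries are taken to other levels?

One convention to begin with: unless the sentence names something else, read every energy as electronic energy at ωB97M-V/def2-TZVP on geometries from B3LYP-D3(BJ)/def2-SVP in the gas phase and every barrier as measured from the reactant at its lowest located minimum. Starting from the bare electronic energy, the calculation finds a barrier of 43.9 kcal/mol above the reactant at its lowest located minimum, in electronic energy at ωB97M-V/def2-TZVP//B3LYP-D3(BJ)/def2-SVP in the gas phase.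

Each further kind of energy is a new number for the same saddle point. Next in line comes a barrier of 38.9 kcal/mol above the reactant at its lowest located minimum, in electronic energy with zero-point energy at ωB97M-V/def2-TZVP//B3LYP-D3(BJ)/def2-SVP in the gas phase. The enthalpy of activation is the enthalpy of the saddle point minus the enthalpy of the reactant. On that definition the step has a barrier of 39.2 kcal/mol above the reactant at its lowest located minimum, in enthalpy at ωB97M-V/def2-TZVP//B3LYP-D3(BJ)/def2-SVP in the gas phase. Then comes a barrier of 38.5 kcal/mol above the reactant at its lowest located minimum, in free energy (harmonic, 1 atm) at ωB97M-V/def2-TZVP//B3LYP-D3(BJ)/def2-SVP in the gas phase. The low modes are the next setting to vary, and with their treatment changed the step has a barrier of 38.6 kcal/mol above the reactant at its lowest located minimum, in free energy (low modes after Grimme, 1 atm) at ωB97M-V/def2-TZVP//B3LYP-D3(BJ)/def2-SVP in the gas phase. The final setting is the standard state, and there the step has a barrier of 38.6 kcal/mol above the reactant at its lowest located minimum, in free energy (low modes after Grimme, 1 M) at ωB97M-V/def2-TZVP//B3LYP-D3(BJ)/def2-SVP in the gas phase. Seen as a shift at the geometry's own level, going from electronic energy to free energy (low modes after Grimme, 1 M) at B3LYP-D3(BJ)/def2-SVP in the gas phase lowers the barrier, counted from the reactant at its lowest located minimum, by 5.3 kcal/mol.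

Now hold the geometries still and vary only the method. With the saddle point and the minima on both sides kept as optimised at B3LYP-D3(BJ)/def2-SVP, the barrier in electronic energy above the reactant at its lowest located minimum in the gas phase comes to 38.4 kcal/mol at B3LYP-D3(BJ)/def2-SVP, 40.1 kcal/mol at B3LYP-D3(BJ)/6-31G(d), 36.9 kcal/mol at B3LYP-D3(BJ)/def2-TZVP, 45.0 kcal/mol at M06-2X/6-311+G(d,p) and 43.9 kcal/mol at ωB97M-V/def2-TZVP. Each of these can be read against the geometry's own level. In electronic energy in the gas phase, the change from B3LYP-D3(BJ)/def2-SVP to B3LYP-D3(BJ)/6-31G(d)//B3LYP-D3(BJ)/def2-SVP raises the barrier, counted from the reactant at its lowest located minimum, by 1.7 kcal/mol. In electronic energy in the gas phase, the change from B3LYP-D3(BJ)/def2-SVP to B3LYP-D3(BJ)/def2-TZVP//B3LYP-D3(BJ)/def2-SVP lowers the barrier, counted from the reactant at its lowest located minimum, by 1.5 kcal/mol. In electronic energy in the gas phase, the change from B3LYP-D3(BJ)/def2-SVP to M06-2X/6-311+G(d,p)//B3LYP-D3(BJ)/def2-SVP raises the barrier, counted from the reactant at its lowest located minimum, by 6.6 kcal/mol.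

Where does the step lead once the saddle point is passed? The step has a 2.1 kcal/mol reaction energy between the minima at the two ends of the path, in electronic energy at ωB97M-V/def2-TZVP//B3LYP-D3(BJ)/def2-SVP in the gas phase. It also has a 3.3 kcal/mol reaction energy between the minima at the two ends of the path, in electronic energy at B3LYP-D3(BJ)/def2-SVP in the gas phase.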